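Bonds to make and break, by label, for `CCOC(=O)[C:8]([C:9](C)=[CH2:3])=[N+:6]=[N-:5]>>CCOC(=O)[C:8]1=[C:9](C)[CH2:3][N:5]=[N:6]1`: C3-N5 forms, and no bond breaks outright. As drawn, from left to right, this step is a 1,5-electrocyclisation of a vinyldiazo compound to a 3H-pyrazole.

Start with the reactant and read it as a row of five atoms: C3, C9, C8, N6, N5. C3 is the methylene end of the vinyl part, with two hydrogens and a double bond to C9. C9 bears the methyl group. C8 is bonded to C9, carries the ethyl ester group and is also the carbon of the diazo unit. In that unit N6 has the formal positive charge, and N5, the outer atom, has the formal negative charge. Note for later: the two atoms that have to meet are the two ends of the row, C3 and N5.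

Now the changes along the row. C3-C9, drawn double in the reactant, drops to a single bond. C9-C8, drawn single in the reactant, rises to a double bond. C8-N6, drawn double in the reactant, drops to a single bond. N6-N5 is drawn double on both sides of the arrow. No hydrogen changes place: C3 has two in both structures. The methyl group and the ethyl ester group take no part in any drawn bond change.

New in the product is a five-membered ring of C3, C9, C8, N6 and N5, closed by C3-N5. C3 is now a ring methylene bonded to N5, and neither nitrogen carries a formal charge.

Counted from the reactant at its lowest located minimum: electronic energies, gas phase, geometries from B3LYP-D3(BJ)/def2-SVP throughout. The barrier of this step: 30.6 kcal/mol at M06-2X/def2-TZVP; 27.1 kcal/mol at ωB97M-V/def2-TZVP; the move, -3.5 kcal/mol. Of its class 61 steps are computed alike: for them that move has a median of -3.4 kcal/mol, and eight of ten lie between -3.8 kcal/mol and -3.0 kcal/mol: this step lies inside that span. The barrier at M06-2X/def2-TZVP with the class's median added came within 0.4 kcal/mol of the barrier at ωB97M-V/def2-TZVP in eight of ten or more of these steps: allow for as much on a next step of the class. For this step too the sum came within the allowance: 27.2 kcal/mol, 0.1 kcal/mol from its barrier at ωB97M-V/def2-TZVP; taken as it is, the barrier at M06-2X/def2-TZVP misses that at ωB97M-V/def2-TZVP by 3.5 kcal/mol; this step is itself among the 61 steps counted.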